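Let us put the molecule on the board and begin with what sits at the reacting atoms. In `CS[C:6]1=[CH:2][C@@H:4]2[CH:10]=[CH:7][C@@:5]1(c1ccccc1)[O:8][C:3]2=O` the two bridgeheads are C4 and C5, and every ring of the drawn bicyclic frame has six atoms. C4 carries a hydrogen and is bonded to the carbonyl carbon C3. C5 carries a phenyl group and is bonded to the ring oxygen O8. C3 and O8 are bonded to each other and make up one bridge. A second bridge is the double bond between C2 and C6, and C6 bears the methylthio group. The third bridge is the double bond between C7 and C10.

Now we compare this with the products. Two bonds must break, C4-C3 and C5-O8. C3 and O8 leave as carbon dioxide, and O8-C3 rises to a double bond. The six carbons C2, C4, C10, C7, C5 and C6 remain as a benzene ring, with the phenyl group and the methylthio group on neighbouring ring carbons.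

The step drawn here, read from left to right, is a retro-Diels-Alder loss of carbon dioxide from the bicyclic adduct of a 2-pyrone and an alkyne.

So we have two open questions. How high is the saddle point on the way to these products? And how much does that number depend on the level we ask?

The saddle point and the minima on both sides were optimised at B3LYP-D3(BJ)/def2-SVP, and every other level here is a single point on those structures. Barriers are counted from the reactant at its lowest located minimum; unless something else is named they are given in electronic energy, in the gas phase, at B3LYP-D3(BJ)/def2-SVP. The climb to the saddle point comes out as a barrier of 13.8 kcal/mol in electronic energy above the reactant at its lowest located minimum at B3LYP-D3(BJ)/def2-SVP in the gas phase. For the whole step we have a reaction energy of -45.6 kcal/mol in electronic energy between the separate, relaxed molecules of the two sides at B3LYP-D3(BJ)/def2-SVP in the gas phase.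

What do the other levels say? We take them by name, beginning with B3LYP/6-31G(d). Here we write down a barrier of 12.8 kcal/mol in electronic energy above the reactant at its lowest located minimum at B3LYP/6-31G(d)//B3LYP-D3(BJ)/def2-SVP in the gas phase. The whole step stands at a reaction energy of -50.9 kcal/mol in electronic energy between the separate, relaxed molecules of the two sides at B3LYP/6-31G(d)//B3LYP-D3(BJ)/def2-SVP in the gas phase. Set against B3LYP-D3(BJ)/def2-SVP, B3LYP/6-31G(d)//B3LYP-D3(BJ)/def2-SVP moves the barrier, counted from the reactant at its lowest located minimum, by 1.0 kcal/mol, which counts as about the same, both in electronic energy in the gas phase.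

Next on the board we keep the functional of the geometry's level and change its basis set. The calculation gives a barrier of 11.8 kcal/mol in electronic energy above the reactant at its lowest located minimum at B3LYP-D3(BJ)/def2-TZVP//B3LYP-D3(BJ)/def2-SVP in the gas phase. Beside it we note a reaction energy of -50.7 kcal/mol in electronic energy between the separate, relaxed molecules of the two sides at B3LYP-D3(BJ)/def2-TZVP//B3LYP-D3(BJ)/def2-SVP in the gas phase. Set against B3LYP-D3(BJ)/def2-SVP, B3LYP-D3(BJ)/def2-TZVP//B3LYP-D3(BJ)/def2-SVP lowers the barrier, counted from the reactant at its lowest located minimum, by 2.0 kcal/mol, both in electronic energy in the gas phase.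

Then comes PBE0-D3(BJ)/def2-SVP, where the functional changes and the basis set stays that of the geometry's level. Its entry is a barrier of 17.6 kcal/mol in electronic energy above the reactant at its lowest located minimum at PBE0-D3(BJ)/def2-SVP//B3LYP-D3(BJ)/def2-SVP in the gas phase. For the whole step we add a reaction energy of -38.7 kcal/mol in electronic energy between the separate, relaxed molecules of the two sides at PBE0-D3(BJ)/def2-SVP//B3LYP-D3(BJ)/def2-SVP in the gas phase. Set against B3LYP-D3(BJ)/def2-SVP, PBE0-D3(BJ)/def2-SVP//B3LYP-D3(BJ)/def2-SVP raises the barrier, counted from the reactant at its lowest located minimum, by 3.8 kcal/mol, both in electronic energy in the gas phase.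

Two levels remain, and we begin with the one that keeps the basis set of the geometry's level. We note a barrier of 19.2 kcal/mol in electronic energy above the reactant at its lowest located minimum at ωB97X-D/def2-SVP//B3LYP-D3(BJ)/def2-SVP in the gas phase. With it goes a reaction energy of -42.6 kcal/mol in electronic energy between the separate, relaxed molecules of the two sides at ωB97X-D/def2-SVP//B3LYP-D3(BJ)/def2-SVP in the gas phase. Set against B3LYP-D3(BJ)/def2-SVP, ωB97X-D/def2-SVP//B3LYP-D3(BJ)/def2-SVP raises the barrier, counted from the reactant at its lowest located minimum, by 5.5 kcal/mol, both in electronic energy in the gas phase.

Last on the board stands the level that changes both the functional and the basis set. Its entry is a barrier of 18.9 kcal/mol in electronic energy above the reactant at its lowest located minimum at ωB97M-V/def2-TZVP//B3LYP-D3(BJ)/def2-SVP in the gas phase. The whole step comes to a reaction energy of -41.1 kcal/mol in electronic energy between the separate, relaxed molecules of the two sides at ωB97M-V/def2-TZVP//B3LYP-D3(BJ)/def2-SVP in the gas phase. Set against B3LYP-D3(BJ)/def2-SVP, ωB97M-V/def2-TZVP//B3LYP-D3(BJ)/def2-SVP raises the barrier, counted from the reactant at its lowest located minimum, by 5.1 kcal/mol, both in electronic energy in the gas phase.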